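I start at the reactant end of the path, at `CCC(/C=N/COC)=[N+]=[N-]`. The reaction as drawn is `CC[C:2](/[CH:7]=[N:3]/COC)=[N+:6]=[N-:8]>>CC[c:2]1[cH:7][n:3](COC)[n:8][n:6]1`. As drawn, from left to right, this step is a ring closure of an alpha-diazoimine to a 1,2,3-triazole. I read the chain atom by atom. C2 carries the ethyl group and is bonded to N6. N6 is bonded to N8, which ends the diazo unit. N6 carries the positive formal charge and N8 the negative one. C2 also holds C7. C7 bears one hydrogen and is double-bonded to N3. N3 carries the methoxymethyl group. So N8 stands at one end of this chain and N3 at the other.

The product `CC[c:2]1[cH:7][n:3](COC)[n:8][n:6]1` has a five-membered ring. Its ring atoms are C2, C7, N3, N8 and N6. In that ring the ethyl group stays on C2, the methoxymethyl group stays on N3 and the hydrogen stays on C7. Both formal charges are gone. I commit to the one new bond: N3-N8 forms. N6 stays bonded to C2. Nothing is drawn as breaking.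

For the bonds along the way, the bond orders are of Wiberg's kind, in the IAO basis. C7-C2 gains double-bond character. N3-C7 drops to a single bond, and so, as drawn, does C2-N6. I also watch N6-N8.

Now I need energies. Unless something else is named, barriers are counted from the minimum at the reactant end of the path and given in electronic energy, in the gas phase, at B3LYP-D3(BJ)/def2-SVP. I look at N3 and N8, the atoms that must meet. In the calculation, the point at 1% of the stretch of the path in which the bonds change has an electronic energy at B3LYP-D3(BJ)/def2-SVP in the gas phase of 5.9 kcal/mol above the minimum at the reactant end of the path, with 2.63 Å for N3-N8 (bond order 0.14).

Where does the transition state lie? The transition state is reached at 32% of the stretch of the path in which the bonds change. How far has the bond change come there? Judged by how far the bond change has come at the transition state, 21% (under 40% early, over 60% late), the transition state is early; the per cent of the stretch says where it lies on the way, which is another measure. How high is the barrier? The computed climb comes to a barrier of 7.7 kcal/mol above the minimum at the reactant end of the path, in electronic energy at B3LYP-D3(BJ)/def2-SVP in the gas phase, and beside it stands a barrier of 9.4 kcal/mol above the minimum at the reactant end of the path, in electronic energy at ωB97M-V/def2-TZVP//B3LYP-D3(BJ)/def2-SVP in the gas phase. The path runs in one stage.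

I go on along the path. How close do N3 and N8 stand at the next point I take? In the computed path, the point at 52% of the stretch of the path in which the bonds change has an electronic energy at B3LYP-D3(BJ)/def2-SVP in the gas phase of 6.6 kcal/mol above the minimum at the reactant end of the path, with 2.03 Å for N3-N8 (bond order 0.52). At 52% of that stretch the path is not yet at its end: the energy there lies 31.2 kcal/mol above the minimum at the product end of the path. For the whole step the calculation finds a reaction energy that comes to -24.6 kcal/mol between the minima at the two ends of the path, in electronic energy at B3LYP-D3(BJ)/def2-SVP in the gas phase.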